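Which bonds have to be made and broken in `CC(=O)OC[C:3]1=[CH:5]CCC[C@H:7]1[N:1]=[N+:2]=[N-:6]>>CC(=O)OC[C:3]1=[CH:7]CCC[C@@H:5]1[N:6]=[N+:2]=[N-:1]`? N6-C5 forms. N1-C7 breaks. The step drawn here, read from left to right, is a [3,3]-sigmatropic shift of an allylic azide (Winstein rearrangement). The two sides of this step are mirror images of one molecule, which a drawing without stereo marks does not show: the step is degenerate.

What is the molecule on the left? It is a six-membered carbon ring with one double bond, between C3 and C5. Three methylene groups lead from C5 round to C7, and C7 is bonded to C3.

What sits at the reacting carbons? C3 carries a methylene group that bears an acetate ester through oxygen. C5 carries one hydrogen. C7 carries one hydrogen and the azide chain, attached through N1, with N2 in the centre and N6 at the free end.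

What does the molecule on the right look like? The azide chain stands on C5, attached through N6, and N1 is the free end. C3-C5 drops to a single bond, and C7-C3 rises to a double bond. The stereocentre is C7 on the left and C5 on the right.

Barriers are told in electronic energy, at B3LYP-D3(BJ)/def2-SVP; every barrier is taken from the reactant at its lowest located minimum; the structures are the gas-phase ones throughout, and a solvent model is laid on them in single-point calculations. For this step a barrier of 24.0 kcal/mol in the gas phase stands beside one of 21.8 kcal/mol in a conductor-like polarizable continuum model of acetonitrile; that makes a shift of -2.2 kcal/mol. In the class as counted, 140 steps, the barrier shifts by a median of -1.7 kcal/mol, in eight of ten steps by -2.6 kcal/mol to -0.7 kcal/mol; this step does not belong to those counted and lies within that span; like most steps that carry a note of their own, this step was left out of the count. If a further step of this class is in question, the class's rule gives that step's barrier in the conductor-like model of acetonitrile as the one in the gas phase less 1.7 kcal/mol, plus or minus 1.0 kcal/mol, the farthest that the span runs from its median; the margin speaks of the shift alone and leaves open whether the continuum model is right; more than half of the median shift is margin here (1.0 kcal/mol of 1.7 kcal/mol): the direction carries to a further step, the size much less so. This step's barrier by the rule is 24.0 kcal/mol less 1.7 kcal/mol, which is 22.3 kcal/mol, beside 21.8 kcal/mol computed in the conductor-like model of acetonitrile; the gap, 0.5 kcal/mol, lies inside the margin; the barrier in the gas phase, left as it is, lies 2.2 kcal/mol from the value computed in the conductor-like model of acetonitrile.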